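`C[C:3](C)=[CH:1]Br.C[C:9](=[O:8])[O:7][OH:4]>>C[C:3]1(C)[C@@H:1](Br)[O:4]1.C[C:9]([OH:8])=[O:7]`

`C[C:3](C)=[CH:1][N+](=O)[O-].C[C:9](=[O:8])[O:7][OH:4]>>C[C:3]1(C)[C@H:1]([N+](=O)[O-])[O:4]1.C[C:9]([OH:8])=[O:7]`

One class holds both reactions shown: taken from left to right as drawn, either one is an epoxidation of an alkene by a peracid (the Prilezhaev reaction).

One group separates the two reactions: the bromine atom of the bromo member is replaced by a nitro group in the nitro member. The left-hand side of each reaction holds peracetic acid and an alkene with the double bond C3-C1, two methyl groups on C3 and the varied group on C1. The right-hand side of each holds acetic acid and an epoxide. The epoxide is a three-membered ring of two carbons and one oxygen. The bond changes are the same in the bromo member and the nitro member. C3-O4 and C1-O4 are new bonds on the right-hand side, and C3-C1 drops to a single bond. In the peracid, O4-O7 breaks and O4-H4 breaks, while H4-O8 forms. O7-C9 rises to a double bond, and C9-O8 drops to a single bond. The varied group sits directly on C1, an atom whose bonds change, on both sides of each reaction: C1 bears the bromine atom in the bromo member and the nitrogen of the nitro group in the nitro member.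

The four reaction energies are electronic energies, computed for the gas phase; right-hand side less left-hand side, taken between the separate, relaxed molecules of the two sides: that is either member's reaction energy; reactants and products keep the structures optimised at B3LYP-D3(BJ)/def2-SVP, at whichever level their energy is computed; lower means further towards the negative; at 1.0 kcal/mol or less apart, two reaction energies are too close to call.

At B3LYP-D3(BJ)/def2-SVP, -50.3 kcal/mol is computed as the reaction energy of the bromo member, -49.1 kcal/mol as that of the nitro member; the bromo member's reaction energy is the lower of the two, by 1.2 kcal/mol.

At B3LYP-D3(BJ)/def2-TZVP the reaction energy of the bromo member is -47.7 kcal/mol and that of the nitro member -46.0 kcal/mol: the bromo member is lower in reaction energy by 1.7 kcal/mol.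

The difference, the nitro member's reaction energy less the bromo member's, is what a formal exchange would cost or give: the nitro member's reaction forwards together with the bromo member's backwards.

Between B3LYP-D3(BJ)/def2-SVP and B3LYP-D3(BJ)/def2-TZVP the shifts in reaction energy are +2.6 kcal/mol for the bromo member, +3.1 kcal/mol for the nitro member; with its sign, the difference is +1.2 kcal/mol before and +1.7 kcal/mol after the change, 0.5 kcal/mol apart.

Within the class (756 counted pairs from 492 reactions), one reaction energy shifts by 2.8 kcal/mol and a pair's difference by 0.2 kcal/mol (median sizes); in eight pairs out of ten the difference changes by 0.5 kcal/mol at most; ranking is possible at B3LYP-D3(BJ)/def2-SVP for 418 pairs: at B3LYP-D3(BJ)/def2-TZVP the ranking comes out the same in 401, opposite in none, too close to call in 17; this pair was itself counted for the class.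

On a further pair from this class, take the difference as it stands at B3LYP-D3(BJ)/def2-SVP and use that value at B3LYP-D3(BJ)/def2-TZVP: eight pairs out of ten stay within 0.5 kcal/mol; of the 418 ranked pairs the ranking survives in 401; one reaction energy alone shifts by 2.8 kcal/mol in the median, at least double the 0.2 kcal/mol of a difference; what is measured is the change of level, not the error of either level.

Held against that rule, this pair's difference changes by 0.5 kcal/mol, within the rule's 0.5 kcal/mol; and the bromo member keeps the lower reaction energy from B3LYP-D3(BJ)/def2-SVP to B3LYP-D3(BJ)/def2-TZVP.

How often such an estimate holds was counted on some computed cases of the class; for further cases it may hold less often.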